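Take the step as drawn, `COC(OC)[CH2:6][C:7](=O)[CH:9]=[N+:8]=[N-:1]>>COC(OC)[CH2:6][CH:9]=[C:7]=O.[N:8]#[N:1]`, and look at what sits on the reacting atoms: C9 carries the diazo group, C7 is the carbonyl carbon next to it, and C6 is a methylene on the other side of that carbonyl. As drawn, from left to right, this step is a Wolff rearrangement. What is the molecule on the left? It is `COC([CH2:6][C:7](=O)[CH:9]=[N+:8]=[N-:1])OC`, a diazo ketone with a dimethyl acetal carbon on C6. C9 has one hydrogen, and its diazo group is drawn with a formal positive charge on N8 and a formal negative charge on N1. What stands on the right? You find two molecules: the ketene `COC([CH2:6][CH:9]=[C:7]=O)OC` and dinitrogen, `[N:8]#[N:1]`. Which bond is new? There is one, C6-C9, and it puts the methylene on C9. Which bonds are gone? There are two: C6-C7 and C9-N8. C7-C9, single in the reactant, rises to a double bond. N8-N1 is drawn double on the left and triple on the right, and the product side carries no formal charges. In the ketene, C9, C7 and the oxygen on C7 form a chain of two double bonds.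

A reaction energy here is the product side's energy less the reactant side's, taken between the separate, relaxed molecules of the two sides; geometries, harmonic frequencies and energies are all computed at B3LYP-D3(BJ)/def2-SVP in the gas phase; throughout this class one molecule becomes two; free energies are for ideal gases at 298.15 K, each species at 1 atm. This step's reaction energy is -21.6 kcal/mol in electronic energy and -34.4 kcal/mol in free energy: a correction of -12.8 kcal/mol. By itself the entropy term is -11.0 kcal/mol: each of the two products has translation and rotation of its own, where the one reactant had a single share; beside the entropy term stands -1.8 kcal/mol of zero-point energy and thermal enthalpy. Taking every class together, over 8,144 computed steps in which one molecule becomes two, none larger than 24 non-hydrogen atoms, the median correction is -15.1 kcal/mol, four in five from -17.1 kcal/mol to -13.3 kcal/mol; where no class is known, take 15.1 kcal/mol off the electronic reaction energy and keep a margin of 2.0 kcal/mol. That margin comes from the steps counted, most of which lose a small molecule, and does not hold for every class: many steps that split a molecule take off about 18 kcal/mol. In this class by itself 110 steps are counted: a median correction of -12.7 kcal/mol, with four in five from -13.3 kcal/mol to -12.1 kcal/mol; this step's own correction lies inside that range. To estimate the reaction energy in free energy of a further step of this class, take 12.7 kcal/mol off its electronic reaction energy and allow 0.6 kcal/mol (how far that range reaches from its median); such a margin covers the correction alone and says nothing of how accurate either reaction energy is. For this step the count of molecules alone leads to -36.7 kcal/mol, the calculation to -34.4 kcal/mol: a gap of 2.3 kcal/mol, outside the count's margin of 2.0 kcal/mol. The class's rule on this step: -21.6 kcal/mol less 12.7 kcal/mol gives -34.3 kcal/mol, 0.1 kcal/mol from the computed -34.4 kcal/mol, inside the class's margin of 0.6 kcal/mol; the nearer estimate is the class's. This step's electronic reaction energy is better taken from ωB97M-V/def2-TZVP, which on the same geometries gives -33.5 kcal/mol.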